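`Fc1ccccc1[C:2]1=[CH:7][CH2:4][N:3]=[N:8][CH2:1]1`

An ortho-fluorophenyl group sits on C2, the ring carbon next to the methylene carbon C1 and the ring carbon C7, in the reaction `Fc1ccccc1[C:2]1=[CH:7][CH2:4][N:3]=[N:8][CH2:1]1>>Fc1ccccc1[C:2]([CH:7]=[CH2:4])=[CH2:1].[N:3]#[N:8]`. The step drawn here, read from left to right, is a retro-Diels-Alder loss of dinitrogen from a 3,6-dihydropyridazine to a diene.

What does the reactant hold? The molecule `Fc1ccccc1[C:2]1=[CH:7][CH2:4][N:3]=[N:8][CH2:1]1` has a six-membered ring of four carbons and two nitrogens. N3 and N8 are joined by a double bond, and C2 and C7 are joined by another. N3 is bonded to C4, and N8 is bonded to C1.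

What sits on each carbon of that ring? C1 and C4 are methylene carbons, each bearing two hydrogens. C7 bears one hydrogen and is bonded to C4. C2 bears no hydrogen; its substituent is the fluorophenyl group, with the fluorine on the aryl carbon next to the one attached to C2. The aryl ring has no bond on the list of those that change.

Which bonds are lost? Two bonds break, C4-N3 and C1-N8, and these are the two links between the nitrogens and the carbon framework. No new bond forms between atoms that were unbonded in the reactant.

What becomes of the two nitrogens? N8-N3 rises to a triple bond, and the pair leaves as dinitrogen, `N#N`.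

What is new in the carbon framework? C4-C7 rises to a double bond, C2-C1 rises to a double bond, and C7-C2 drops to a single bond. The ring is gone: the diene `[CH2:4]=[CH:7][C:2](=[CH2:1])c1ccccc1F` is an open chain with methylene ends at C1 and C4, and C2 still bears the fluorophenyl group.

The geometries come from B3LYP-D3(BJ)/def2-SVP; the barriers, electronic energies in the gas phase, count from the reactant at its lowest located minimum. Between B3LYP-D3(BJ)/def2-SVP and B3LYP-D3(BJ)/def2-TZVP this step's barrier moves by -1.9 kcal/mol: from 11.0 kcal/mol to 9.1 kcal/mol. That move has a median of -1.7 kcal/mol in its class (326 steps computed alike) and runs from -2.0 kcal/mol to -1.2 kcal/mol in eight of ten: this step lies inside that span. In eight of ten or more of these steps the class's median, added to the barrier at B3LYP-D3(BJ)/def2-SVP, gave the barrier at B3LYP-D3(BJ)/def2-TZVP to within 0.5 kcal/mol: on a next step of the class computed alike allow for that much. For this step too the sum came within the allowance: 9.3 kcal/mol, 0.2 kcal/mol from its barrier at B3LYP-D3(BJ)/def2-TZVP.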